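Two bonds have to be made in `CC[C:7](C)=[C:4]=O.CCC(C)=[C:3]=[O:8]>>CC/C(C)=[C:3]1\[C@@:7](C)(CC)[C:4](=O)[O:8]1`: C7-C3 forms and C4-O8 forms. No bond is lost outright, and C7-C4 and C3-O8 each drop to a single bond.

What do the two partners bring to this? Each partner is the ketene `CCC(C)=C=O`, but the labels pick out different atoms in each. In `CC[C:7](C)=[C:4]=O` the labelled atoms are C7, the carbon that bears the methyl and ethyl groups, and C4, the central carbon, and the double bond between them is the one in play. In `CCC(C)=[C:3]=[O:8]` they are C3, the central carbon, and O8, the oxygen, and their carbon-oxygen double bond is the one in play.

Where does each labelled atom end up? C7 is bonded to the methyl group, the ethyl group, C4 and C3. It is a quaternary stereocentre as drawn. C4 keeps its own oxygen as a carbonyl group and is singly bonded to C7 and O8. O8 is singly bonded to C3 and C4. C3 is bonded to C7 and O8 and keeps its double bond to the carbon bearing the methyl and ethyl groups of its own partner.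

What ring does that give? The product `CC/C(C)=C1/OC(=O)[C@]1(C)CC` is a four-membered lactone. Going round its ring in `CC/C(C)=[C:3]1\[C@@:7](C)(CC)[C:4](=O)[O:8]1`, the atoms run O8, C3, C7, C4 and back to O8. The carbon-carbon double bond on C3 lies outside the ring, as does the carbonyl oxygen on C4.

How high is the barrier to this step?

Energies are electronic, at B3LYP-D3(BJ)/def2-SVP; the barrier is counted from the complex of the two partners; each number in a solvent rests on single points at the gas-phase geometries and is set against the gas phase; 0.5 kcal/mol or less counts as about the same. For this step the calculation finds a barrier of 27.1 kcal/mol in the gas phase.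

With the conductor-like model, acetonitrile lowers the barrier by 4.4 kcal/mol; toluene lowers it by 2.3 kcal/mol. With SMD, acetonitrile lowers the barrier by 4.4 kcal/mol; toluene lowers it by 1.7 kcal/mol. The two continuum models part most for toluene: SMD gives a barrier 0.6 kcal/mol higher than the conductor-like model.

Which atoms are the labelled ones? The charges are IAO charges. As drawn, C7 is the carbon with the methyl and ethyl groups in one partner and C4 its central carbon, C3 is the central carbon and O8 the oxygen of the other partner, and at these atoms C7-C3 and C4-O8 form and C7-C4 and C3-O8 each drop to a single bond. The labelled atoms bear 0.12 e more charge, whatever its sign, at the transition state than at the reactant end of the path. Of every 100 steps computed alike whose labelled atoms bear over 0.10 e more charge, signs aside, at the transition state, acetonitrile in the conductor-like model lowers the barrier in 64, leaves it about the same in 20 and raises it in 16: this step is one of the 64 with the lower barrier; in SMD acetonitrile lowers this step's barrier.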